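`COc1cccc([C:2]#[N+:5][N-:9][C:8](OC)=[CH2:4])c1`

The one bond to make is C2-C4, and the step as drawn is `COc1cccc([C:2]#[N+:5][N-:9][C:8](OC)=[CH2:4])c1>>COc1cccc([C:2]2=[N:5][N:9]=[C:8](OC)[CH2:4]2)c1`. Nothing is drawn as broken outright. C8-C4 drops to a single bond. N9-C8 rises to a double bond. C2-N5 is drawn triple on the left and double on the right.

Read along the chain on the left. C2 carries a benzene ring with a methoxy group meta to it, and it is joined to N5, which bears the formal plus charge. N5 is joined to N9, which bears the formal minus charge. N9 is joined to C8, and C8 carries a second methoxy group and the double bond to C4, a methylene end. On the right both formal charges are gone. The product is a five-membered ring with two nitrogens side by side, the benzene ring on one carbon, a methoxy group on another, and a methylene group between those two carbons.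

The step drawn here, read from left to right, is a 1,5-electrocyclisation of an N-vinyl nitrile imine.

For what comes next, the level is B3LYP-D3(BJ)/def2-SVP in the gas phase, the energies are given in electronic energy and a barrier is counted from the minimum at the reactant end of the path, unless something else is named. Charges are IAO charges and bond orders are Wiberg bond orders in the IAO basis.

C2 and C4 stand at the two ends of the chain, and C2-C4 is the bond that closes it. Where does the transition state lie? The transition state comes at 29% of the stretch of the path in which the bonds change. Now look at C2-C4: the point at 29% of the stretch of the path in which the bonds change has an electronic energy at B3LYP-D3(BJ)/def2-SVP in the gas phase of 13.2 kcal/mol above the minimum at the reactant end of the path, with 2.49 Å for C2-C4 (bond order 0.29).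

For anyone planning this ring closure, the height of the climb comes next. How high is the climb to that transition state? The calculation finds a barrier of 13.2 kcal/mol at B3LYP-D3(BJ)/def2-SVP in the gas phase, in electronic energy, above the minimum at the reactant end of the path. Beside it stands a barrier of 10.8 kcal/mol at ωB97M-V/def2-TZVP//B3LYP-D3(BJ)/def2-SVP in the gas phase, in electronic energy, above the minimum at the reactant end of the path.

How far has C2-C4 come at the transition state? Early or late is judged here by the bond order: the forming bond has come 24% of its way at the transition state (early under 40%, late over 60%), which makes it early; the place on the way, in per cent of the stretch, is a second measure.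

The place on the stretch is the other way to judge the new bond. At what point does C2-C4 reach the midpoint of its change? C2-C4 has made half of its change by 49% of the stretch of the path in which the bonds change. The path runs in one stage.

Look at C2-C4 again: the point at 100% of the stretch of the path in which the bonds change has an electronic energy at B3LYP-D3(BJ)/def2-SVP in the gas phase of 28.2 kcal/mol below the minimum at the reactant end of the path, with 1.66 Å for C2-C4 (bond order 0.96). The path goes on beyond the point at 100% of that stretch: the energy there is still 18.1 kcal/mol above the minimum at the product end of the path. The calculation gives a reaction energy of -46.3 kcal/mol at B3LYP-D3(BJ)/def2-SVP in the gas phase, in electronic energy, between the minima at the two ends of the path. B3LYP-D3(BJ)/def2-SVP puts this step's reaction energy too high: on the same geometries ωB97M-V/def2-TZVP gives -57.2 kcal/mol.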